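`C[CH:4]1C[C:5]1(N)[CH2:3][C:8](=O)O`

Which ring of atoms carries the change? At the saddle point of this step the reacting atoms C3, C5, C4 and C8 form a ring of four atoms, and the reaction as drawn is `C[CH:4]1C[C:5]1(N)[CH2:3][C:8](=O)O>>C[CH:4](C[C:5](N)=[CH2:3])[C:8](=O)O`. A class here gathers steps in which the same bonds change; in this step a carbon-carbon bond forms, two carbon-carbon bonds break and a carbon-carbon single bond becomes a double bond; its fellow members are steps that start from one molecule, from two public data sets, recomputed here. Of a structure only the changing bonds, and which of them have an atom in common, decide on membership; 10 non-hydrogen atoms is the largest member's size.

What is the reactant? It is a single molecule built on a three-membered carbon ring of C4, C5 and one methylene carbon that carries no label. C4 bears a methyl group and one hydrogen. C5 bears an amino group and C3, a methylene carbon outside the ring. C3 is bonded to C8, the carbon of a carboxylic acid group.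

Which bonds change between these atoms? C5-C4 breaks and the three-membered ring opens. C3-C8 breaks, parting the carboxylic acid group from C3. C4-C8 forms, and C5-C3 rises to a double bond.

What is new in the product? It is an open chain. C4 now bears the carboxylic acid group, and C5 bears its amino group on a carbon-carbon double bond whose other end, C3, is a terminal methylene.

The two barriers told here count from the minimum at the reactant end of the path; in this class one molecule passes through the saddle point; all at B3LYP-D3(BJ)/def2-SVP in the gas phase, the geometries and harmonic frequencies too. A barrier with zero-point energy is the electronic barrier plus the change in the energy that vibrations retain at absolute zero. This step's barrier is 50.6 kcal/mol in electronic energy and 48.7 kcal/mol with zero-point energy: a correction of -1.9 kcal/mol. In the 406 steps counted for this class the median correction is -2.8 kcal/mol, four in five from -3.8 kcal/mol to -2.0 kcal/mol; this step's correction lies over that range. The rule to carry over: electronic barrier less 2.8 kcal/mol gives the barrier with zero-point energy, within 1.0 kcal/mol for at least four in five counted steps. On this step the rule predicts 47.8 kcal/mol, the calculation finds 48.7 kcal/mol, 0.9 kcal/mol away, inside the margin; the margin is the greater distance from the median to an end of the range, so a step past the end nearer the median may still fall inside it.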